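Which bonds have to be made and broken in `C/[N:8]=[CH:6]/C[O:3][C:9]#N>>C[N:8]([C:9]#N)[C@H:6]1C[O:3]1`?

The steps classed with this one are steps that start from one molecule, taken from a public data set and computed anew; they share one pattern of bonds with it: a carbon-nitrogen bond forms, a carbon-oxygen bond forms, a carbon-oxygen bond breaks and a carbon-nitrogen double bond becomes a single bond. Of a structure only the changing bonds, and which of them have an atom in common, decide on membership; 9 non-hydrogen atoms is the largest member's size.

Here N8-C9 forms, C6-O3 forms, O3-C9 breaks and C6-N8 drops to a single bond. The reactant is an open chain with no ring and no formal charge. At one end of the chain a methyl group stands on N8, and N8 is doubly bonded to C6, an imine carbon that bears one hydrogen. As drawn, the methyl group and the rest of the chain lie on opposite sides of that double bond. C6 also carries a methylene group, and this methylene is bonded to O3. O3 has two single bonds, one to the methylene and one to C9, the carbon of a cyano group. The other end of the chain is therefore an organic cyanate. At the saddle point, the reacting atoms N8, C9, O3 and C6 form a ring of four atoms. The product has an epoxide ring of three atoms, made up of C6, O3 and the methylene carbon. N8 now bears the methyl group, the cyano group and C6, as the nitrogen of a cyanamide. C6 now bears O3, N8, the methylene carbon and one hydrogen, and it is a stereocentre, drawn in one configuration.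

In this class one molecule passes through the saddle point; level, geometries and harmonic frequencies: B3LYP-D3(BJ)/def2-SVP, gas phase; both barriers count from the minimum at the reactant end of the path. A barrier with zero-point energy is the electronic barrier plus the change in the energy that vibrations retain at absolute zero. This step has an electronic barrier of 51.0 kcal/mol; with zero-point energy it stands at 50.0 kcal/mol: a correction of -1.0 kcal/mol. 64 steps of the class are counted: their median correction is -2.2 kcal/mol, and four of five run from -3.2 kcal/mol to -1.3 kcal/mol; this step's correction lies over that range. An estimate for a further step of the class: its electronic barrier with 2.2 kcal/mol taken off, give or take 1.0 kcal/mol; at least four counted steps in five bear that out. For this step the median correction gives 48.8 kcal/mol, the computed barrier 50.0 kcal/mol: a gap of 1.2 kcal/mol, outside the margin.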